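At the reactant end of the path stand two molecules with all their bonds as drawn on the left of this equation: `CN=[C:3]=[N:7]COC.[O:1]=[CH:5][OH:4]>>C/N=[C:3](/[NH:7]COC)[O:1][CH:5]=[O:4]`. As drawn, from left to right, this step is an addition of a carboxylic acid to a carbodiimide over a ring of six, giving the O-acylisourea. The carbodiimide `CN=[C:3]=[N:7]COC` has a central carbon, C3, with two double bonds, one to N7 and one to the nitrogen that carries the methyl group. N7 carries the methoxymethyl group, a methylene joined to an ether oxygen that bears a second methyl group. The acid `[O:1]=[CH:5][OH:4]` has a single carbon, C5, which bears one hydrogen, the carbonyl oxygen O1 and the hydroxyl oxygen O4. H4 is bonded to O4. Every atom on both sides of the equation is formally neutral, and neither molecule contains a ring.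

Comparing the two sides of the equation gives the bookkeeping. Two bonds form: N7-H4 and C3-O1. One bond breaks: O4-H4. So H4 passes from the oxygen O4 to the nitrogen N7, and O1 becomes attached to C3. Three further changes appear in the drawing: N7-C3 drops to a single bond, O1-C5 drops to a single bond, and C5-O4 rises to a double bond. The carbon C5 thus keeps both oxygens, with its double bond now drawn to O4. On the right, C3 has three neighbours: O1, N7 and the nitrogen with the methyl group, which keeps its double bond to C3. The methoxymethyl group and the hydrogen on C5 stand unchanged on both sides. What the drawing leaves open is where the transition state lies, how high it stands and in which order the bonds change.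

Throughout, energies are given in electronic energy at B3LYP-D3(BJ)/def2-SVP in the gas phase and a barrier is counted from the complex of the two partners, unless something else is named. Likewise, the bond orders are of Wiberg's kind, in the IAO basis and the charges are IAO charges.

The atoms to look at along the climb are H4 with its neighbours O4 and N7, and the pair O1 and C3. 26% into the stretch of the path in which the bonds change, the electronic energy at B3LYP-D3(BJ)/def2-SVP in the gas phase stands at 9.6 kcal/mol above the complex of the two partners; N7-H4 is 1.47 Å long (bond order 0.26), C3-O1 is 2.27 Å long (0.08), O4-H4 is 1.05 Å long (0.60).

Where does the transition state lie? The transition state is reached at 41% of the stretch of the path in which the bonds change. The three forming and breaking bonds have made 50% of their change in bond order at the transition state, on average: by that measure (under 40% early, over 60% late) it is central; where it lies on the way, in per cent of the stretch, is another measure. How high does it stand? The calculation gives a 14.4 kcal/mol barrier in electronic energy above the complex of the two partners at B3LYP-D3(BJ)/def2-SVP in the gas phase. Beside it stands a 16.1 kcal/mol barrier in electronic energy above the complex of the two partners at ωB97M-V/def2-TZVP//B3LYP-D3(BJ)/def2-SVP in the gas phase.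

Do the bonds change together or one after the other? Along the path O4-H4 and N7-H4 change together, and along the path C3-O1 lags behind N7-H4. N7-H4 reaches half of its change at 35% of the stretch of the path in which the bonds change, O4-H4 reaches half of its change at 35% of that stretch and C3-O1 reaches half of its change at 65% of that stretch. Along the path the bonds change in one stage.

The next look goes to C3 and O1, and to H4 with its neighbours N7 and O4. 95% into the stretch of the path in which the bonds change, the electronic energy at B3LYP-D3(BJ)/def2-SVP in the gas phase stands at 1.3 kcal/mol above the complex of the two partners; N7-H4 is 1.02 Å long (bond order 0.82), C3-O1 is 1.54 Å long (0.78), O4-H4 is 1.75 Å long (0.08). The point at 95% of that stretch is not the path's end: its energy stands 5.7 kcal/mol above the minimum at the product end of the path. The step has a reaction energy that comes to -4.4 kcal/mol in electronic energy between the minima at the two ends of the path at B3LYP-D3(BJ)/def2-SVP in the gas phase.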